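A drawing comes before any number: `C[C:5](=[CH2:1])[C:7](F)=[CH2:2].FC[CH:4]=[O:3]>>C[C:5]1=[C:7](F)[CH2:2][O:3][C@H:4](CF)[CH2:1]1`. The forecaster thought first of the chain C1, C5, C7, C2 as a diene that would close across the carbonyl of C4 and O3. The step drawn here, read from left to right, is a hetero-Diels-Alder reaction of a diene with a heterodienophile. Of the two molecules, partner A is `[CH2:1]=[C:5](C)[C:7](=[CH2:2])F`, which bears C1, C2, C5 and C7, and partner B is `[O:3]=[CH:4]CF`, which bears O3 and C4.

Which end of the diene should attack which end of the carbonyl, and how hard should that be? The forecaster reasoned that the methyl group on C5 would raise the electron density at C1. C1 was expected to be the nucleophilic end, and C4 was expected to be its natural target. The forecaster argued that the inductive pull of the neighbouring fluoromethyl group would make C4 still more electrophilic. The forecaster judged oxygen a poor partner for bond formation at a transition state, so C2-O3 should trail C1-C4. C1-C4 was expected to be fairly advanced at the transition state, and C2-O3 was expected to be still long. The forecaster then assumed a definite length for each of these two bonds. The carbonyl was expected to be a reluctant partner for a diene with no Lewis acid present. The forecaster reasoned that the fluoromethyl group and the methyl group should help somewhat, and from this it inferred a figure for the barrier. With one bond advanced and the other only beginning, the transition state should be central.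

Each of those claims needs its own test. Is there a saddle point joining the two sides at all? The calculation locates one with a single imaginary frequency of 563i cm-1, and the path runs in one stage. What are the distances across the closing ring? The optimised structure has C1-C4 measuring 1.97 Å at the transition state. The forecast of 2.05 Å for C1-C4 is 0.08 Å longer than the calculated value and counts as a hit. The carbon-oxygen contact comes out with C2-O3 measuring 2.14 Å. The forecast of 2.48 Å for C2-O3 is 0.34 Å longer than the calculated value. A distance needs a yardstick, and the product supplies it with C1-C4 measuring 1.53 Å at the product end of the path and C2-O3 measuring 1.41 Å.

Distances still leave open how much bonding exists. For that question, by bond order is meant the Wiberg bond order in the IAO basis, by charge the IAO charge, at B3LYP-D3(BJ)/def2-SVP. The saddle point has C1-C4 with a bond order of 0.50 at the transition state and C2-O3 with a bond order of 0.31. On average the two forming bonds stand at 41% of their change in bond order. Where, then, does the saddle point stand on the path? The blind forecast that the transition state would be central holds: this is a central transition state.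

The old framework must change as well. In the drawing C5-C7 rises to a double bond, while C1-C5, C7-C2 and C4-O3 each drop to a single bond. The saddle point has C5-C7 with a bond order of 1.32 at the transition state and C1-C5 with a bond order of 1.36. Beside these stand C7-C2 with a bond order of 1.49 and C4-O3 with a bond order of 1.43.

What does this reorganisation cost? Energies enter here, and for them the setting, unless another is named: electronic energy, B3LYP-D3(BJ)/def2-TZVP//B3LYP-D3(BJ)/def2-SVP, the gas phase, with a barrier measured from the separated molecules. Bending each molecule into its saddle-point shape has a price, namely an electronic distortion energy of partner A of 25.7 kcal/mol at B3LYP-D3(BJ)/def2-SVP in the gas phase. The other molecule pays with an electronic distortion energy of partner B of 15.4 kcal/mol at B3LYP-D3(BJ)/def2-SVP in the gas phase. Against these costs stands an electronic interaction energy of -24.3 kcal/mol between the two distorted partners at the transition state at B3LYP-D3(BJ)/def2-SVP in the gas phase. How far does the whole step run? The calculation assigns it a reaction energy of -22.4 kcal/mol between the separate, relaxed molecules of the two sides, in electronic energy at B3LYP-D3(BJ)/def2-TZVP//B3LYP-D3(BJ)/def2-SVP in the gas phase.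

Does a surrounding medium matter? The barrier, counted from the separated molecules, moves by 0.3 kcal/mol on the way from the gas phase into the SMD (solvation model based on density) continuum model of toluene, at B3LYP-D3(BJ)/def2-SVP, in electronic energy: the two values count as about the same. For the polar medium, the barrier, counted from the separated molecules, rises by 1.1 kcal/mol on the way from the gas phase into a conductor-like polarizable continuum model of acetonitrile, at B3LYP-D3(BJ)/def2-SVP, in electronic energy. Finally, how high is the barrier, and how much does the answer depend on the method? One set of structures, the saddle point and the minima on both sides as optimised at B3LYP-D3(BJ)/def2-SVP, gives a barrier in electronic energy above the separated molecules in the gas phase of 16.7 kcal/mol at B3LYP-D3(BJ)/def2-SVP, 16.0 kcal/mol at B3LYP-D3(BJ)/6-31G(d), 19.4 kcal/mol at M06-2X/6-31G(d), 18.7 kcal/mol at PBE0-D3(BJ)/def2-TZVP and 21.7 kcal/mol at B3LYP-D3(BJ)/def2-TZVP. The blind forecast of 24.5 kcal/mol for the barrier in electronic energy above the separated molecules at B3LYP-D3(BJ)/def2-TZVP//B3LYP-D3(BJ)/def2-SVP in the gas phase lies 2.8 kcal/mol over the calculated value.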